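Start with the bonds that have to be made and broken in `C[C:10]1=[CH:1][CH2:8][C:7](c2ccccc2F)=[CH:3][CH2:4]1>>C[c:10]1[cH:1][cH:8][c:7](-c2ccccc2F)[cH:3][cH:4]1.[H][H]`: H8-H4 forms, H8-C8 breaks and C4-H4 breaks. As drawn, from left to right, this step is a loss of dihydrogen from a cyclohexa-1,4-diene to an arene.

Now walk through the reactant with me, atom by atom: `C[C:10]1=[CH:1][CH2:8][C:7](c2ccccc2F)=[CH:3][CH2:4]1`. What do you see? You see a six-membered carbon ring with two double bonds, C1-C10 and C3-C7. Between these double bonds stand two methylene carbons of the ring, C8 and C4. Which atoms carry the hydrogens that leave? C8 carries H8 and C4 carries H4. Each of these two carbons also holds a second hydrogen, and that one stays on the ring. How are C8 and C4 connected? From C8 you can walk through C1 and C10 to C4, or along the other side through C7 and C3 to C4.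

What sits on and next to the reacting atoms? C8 and C4 themselves bear hydrogens and ring bonds alone. Beside C8 you find C1, which carries a hydrogen, and C7, which carries a phenyl ring. That phenyl ring has a fluorine atom on the carbon next to its link to C7. Beside C4 you find C3, which carries a hydrogen, and C10, which carries a methyl group. You can see, then, that each methylene carbon has one neighbour with a substituent and one neighbour with a hydrogen.

And what comes out at the other end? You get the arene `C[c:10]1[cH:1][cH:8][c:7](-c2ccccc2F)[cH:3][cH:4]1` and dihydrogen, `[H][H]`. Look at the ring of the arene and compare it with the ring of the reactant. C8-C1, C8-C7, C10-C4 and C4-C3 each gain double-bond character. C1-C10 and C3-C7, double as drawn in the reactant, become ring bonds of the arene. Every one of the six ring bonds therefore changes its order in this one step. The methyl group on C10 and the fluorine-bearing phenyl ring on C7 stay attached throughout, and in the arene these two groups stand para to each other.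

Energies are electronic, at B3LYP-D3(BJ)/def2-SVP in the gas phase, counted from the minimum at the reactant end of the path; how far a bond has come means the share made of its change in Wiberg bond order between the path's two ends. 46.1 kcal/mol up to the saddle point, -1.9 kcal/mol from end to end of the path. The saddle point in numbers: H8-H4 1.03 Å (bond order 0.43), H8-C8 1.50 Å (bond order 0.46) and C4-H4 1.51 Å (bond order 0.45). 48%: so far, on the mean, the three forming and breaking bonds have come at the saddle point; over 45 steps of the class, computed alike, the median is 47%, and the middle eight tenths run from 46% to 48%: this step lies at the upper edge of that span, within a point of its end. Cut in two at their median reaction energy, -3.4 kcal/mol, these steps part so: the more downhill half has its saddle points at a median of 46%, the other half at 48%: in this class the bonds have come less far at the saddle points of the more downhill steps; this step is of the less downhill half. Over 87 classes computed alike the classes' saddle points lie at a median of 27% in the most downhill third of the classes, by their median reaction energies (-107.9 kcal/mol to -31.5 kcal/mol), of 39% in the middle third and of 51% in the third at the uphill end (-9.5 kcal/mol to +39.7 kcal/mol); this step's class, at -3.4 kcal/mol, stands in the last third; for related steps textbooks know this direction, the more downhill the earlier the saddle point, as the Hammond postulate. Eight of ten or more of the steps of this step's class keep within one point of its median; allow for as much on a next step of the class; less far the more downhill that next step is.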